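How high is the barrier when this nitrone adds to this alkene, and which of the many quoted numbers is the barrier?

Start with the step as drawn: `CC[N+:9](=[CH2:8])[O-:6].C[C:2](C)=[CH:5]C(F)(F)F>>CC[N:9]1[CH2:8][C@@H:5](C(F)(F)F)[C:2](C)(C)[O:6]1`. On the nitrone, C8 is a bare methylene end, N9 carries an ethyl group, and O6 carries the negative charge. On the alkene, C2 carries two methyl groups, while C5 carries one hydrogen and the trifluoromethyl group. C8-C5 and O6-C2 form, and the product has a five-membered ring containing N9. C8-N9 and C5-C2 each drop to a single bond.

The step drawn here, read from left to right, is a 1,3-dipolar cycloaddition of a nitrone to an alkene.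

The forecaster reasoned that the bare C8 should make this nitrone among the more reactive of its kind. The forecaster expected the trifluoromethyl group to lower the acceptor orbital of the alkene. The forecaster thought that the quaternary carbon forming at C2 would work against this. The forecaster judged that trading two pi systems for two sigma bonds should be strongly downhill, and that the new quaternary carbon would temper that.

Now we need a convention for the numbers: the setting, unless another is named: electronic energy, ωB97M-V/def2-TZVP//B3LYP-D3(BJ)/def2-SVP, the gas phase, with a barrier measured from the separated molecules. The calculation places the saddle point at a barrier of 8.6 kcal/mol at ωB97M-V/def2-TZVP//B3LYP-D3(BJ)/def2-SVP in the gas phase, in electronic energy, above the separated molecules. On the height of the barrier, the blind forecast of 16.0 kcal/mol for the barrier in electronic energy above the separated molecules at ωB97M-V/def2-TZVP//B3LYP-D3(BJ)/def2-SVP in the gas phase came out 7.4 kcal/mol too high.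

Next, take the kinds of energy one at a time. With zero-point energy, the saddle point stands at a barrier of 10.2 kcal/mol at ωB97M-V/def2-TZVP//B3LYP-D3(BJ)/def2-SVP in the gas phase, in electronic energy with zero-point energy, above the separated molecules. Enthalpy gives a barrier of 9.5 kcal/mol at ωB97M-V/def2-TZVP//B3LYP-D3(BJ)/def2-SVP in the gas phase, in enthalpy, above the separated molecules. Free energy brings a barrier of 24.2 kcal/mol at ωB97M-V/def2-TZVP//B3LYP-D3(BJ)/def2-SVP in the gas phase, in free energy (harmonic, 1 atm), above the separated molecules. The Grimme treatment of low modes gives a barrier of 24.4 kcal/mol at ωB97M-V/def2-TZVP//B3LYP-D3(BJ)/def2-SVP in the gas phase, in free energy (low modes after Grimme, 1 atm), above the separated molecules.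

A standard state is the reference pressure or concentration assigned to each species when its free energy is quoted, and for dissolved species that reference is a fixed molar concentration. The harmonic treatment at the molar reference gives a barrier of 22.3 kcal/mol at ωB97M-V/def2-TZVP//B3LYP-D3(BJ)/def2-SVP in the gas phase, in free energy (harmonic, 1 M), above the separated molecules. The Grimme treatment at that reference gives a barrier of 22.5 kcal/mol at ωB97M-V/def2-TZVP//B3LYP-D3(BJ)/def2-SVP in the gas phase, in free energy (low modes after Grimme, 1 M), above the separated molecules.

Every count up to here began at the separated molecules. The two partners can also form a complex, and that minimum is a starting point of its own. From the complex, the calculation has a barrier of 16.1 kcal/mol at ωB97M-V/def2-TZVP//B3LYP-D3(BJ)/def2-SVP in the gas phase, in electronic energy, above the complex of the two partners. The same complex as zero gives a barrier of 20.6 kcal/mol at ωB97M-V/def2-TZVP//B3LYP-D3(BJ)/def2-SVP in the gas phase, in free energy (harmonic, 1 atm), above the complex of the two partners. With Grimme's low modes, the count stands at a barrier of 19.0 kcal/mol at ωB97M-V/def2-TZVP//B3LYP-D3(BJ)/def2-SVP in the gas phase, in free energy (low modes after Grimme, 1 atm), above the complex of the two partners.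

Last, consider where the step leads. The path closes with a -26.8 kcal/mol reaction energy at ωB97M-V/def2-TZVP//B3LYP-D3(BJ)/def2-SVP in the gas phase, in electronic energy, between the minima at the two ends of the path. Alongside it stands a -21.2 kcal/mol reaction energy at B3LYP-D3(BJ)/def2-SVP in the gas phase, in electronic energy, between the minima at the two ends of the path. The relaxed molecules have a -37.5 kcal/mol reaction energy at ωB97M-V/def2-TZVP//B3LYP-D3(BJ)/def2-SVP in the gas phase, in electronic energy, between the separate, relaxed molecules of the two sides. The blind forecast of -27.0 kcal/mol for the reaction energy in electronic energy between the separate, relaxed molecules of the two sides at ωB97M-V/def2-TZVP//B3LYP-D3(BJ)/def2-SVP in the gas phase came out 10.5 kcal/mol too high.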